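The question is which bonds change in `FC(F)(F)/[CH:6]=[CH:5]/COC/[CH:7]=[CH:3]/[CH:1]=[CH2:2]>>FC(F)(F)[C@@H:6]1[CH2:2][CH:1]=[CH:3][C@H:7]2COC[C@H:5]21` and how high the barrier of this step is.

Begin at the diene end of the chain. C2 is a terminal methylene carbon, bonded to C1 and to two hydrogens. C1 and C3 each carry one hydrogen, and C3 is bonded to C7, so C2, C1, C3 and C7 make up a diene, with double bonds at C2-C1 and C3-C7 and a single bond at C1-C3. C7 bears the tether: a methylene group, the ether oxygen and a second methylene group, which is attached to C5. C5 is doubly bonded to C6, and C6 carries the trifluoromethyl group. C3-C7 and C6-C5 are both drawn trans.

Diene and alkene belong to one molecule, so this is an intramolecular Diels-Alder reaction. C2-C6 forms and C7-C5 forms in the same step, and no bond breaks outright. C1-C3 rises to a double bond, while C2-C1, C3-C7 and C6-C5 each drop to a single bond.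

Now read the product as drawn. The carbons C6, C2, C1, C3, C7 and C5 make a six-membered carbocycle with its one double bond at C1-C3. C7 and C5 are also joined through the two methylene groups and the oxygen, so a five-membered cyclic ether is fused to the carbocycle at the new bond C7-C5. C6 keeps the trifluoromethyl group and stands between C2, now a ring methylene, and C5. C5, C6 and C7 are the three stereocentres of the product.

What remains is the height of the barrier of this closure.

Energies are electronic, at B3LYP-D3(BJ)/def2-SVP; the barrier is counted from the minimum at the reactant end of the path; each number in a solvent rests on single points at the gas-phase geometries and is set against the gas phase; 0.5 kcal/mol or less counts as about the same. For the closure of both rings, the calculation finds a barrier of 17.3 kcal/mol in the gas phase. Acetonitrile raises the barrier by 0.2 kcal/mol in the conductor-like model and raises it by 0.5 kcal/mol in SMD: both count as about the same as in the gas phase. Toluene raises the barrier by 0.1 kcal/mol in the conductor-like model and raises it by 0.3 kcal/mol in SMD: both count as about the same as in the gas phase. Between the two solvents in the conductor-like model the barrier differs by 0.1 kcal/mol, which counts as about the same. By charge is meant the IAO charge. The labelled atoms are the diene carbons C2, C1, C3 and C7 and the alkene carbons C5 and C6: C2-C6 and C7-C5 form, C1-C3 rises to a double bond, and C2-C1, C3-C7 and C6-C5 drop to single bonds. Signs aside, the labelled atoms bear about as much charge at the transition state as at the reactant end of the path. Of every 100 steps computed alike whose labelled atoms bear about as much charge, signs aside, at the transition state, acetonitrile in the conductor-like model lowers the barrier in 51, leaves it about the same in 33 and raises it in 16: this step is one of the 33 with about the same barrier; in SMD acetonitrile leaves this step's barrier about the same.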